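Two bonds have to be made in `C[C:7]1=[N+:9]([O-:2])CCC1.C/[CH:8]=[CH:1]/C>>C[C@@:7]12CCC[N:9]1[O:2][C@H:1](C)[C@H:8]2C`: C7-C8 and O2-C1. Nothing is drawn as breaking outright: C7-N9 drops to a single bond and C8-C1 drops to a single bond. As drawn, from left to right, this step is a 1,3-dipolar cycloaddition of a nitrone to an alkene.

Take the partners one at a time. One partner, `C[C:7]1=[N+:9]([O-:2])CCC1`, is a ring of five atoms: C7, N9 and three methylene groups. C7 carries a methyl group and N9 carries O2. N9 has the formal plus charge and O2 the formal minus charge. The other partner, `C/[CH:8]=[CH:1]/C`, is a plain open chain. C8 and C1 are joined by the double bond, which is drawn trans, and each of them carries one methyl group and one hydrogen.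

The connections are simple to read off the drawing. C7 pairs with C8, and O2 pairs with C1. The new ring runs C7, C8, C1, O2, N9 and back to C7, five atoms in all, and it shares C7-N9 with the old ring. C7 ends up bonded to a methyl carbon, a ring methylene, N9 and C8, with no hydrogen on it. N9 ends up bonded to C7, O2 and a ring methylene. C8 and C1 each keep their methyl group and their hydrogen. The product is drawn with no formal charges on N9 or O2, and with defined stereochemistry at C7, C8 and C1.

Now the path, from the reactant end. For everything that comes, energies are given in electronic energy at B3LYP-D3(BJ)/def2-SVP in the gas phase and a barrier is counted from the complex of the two partners, unless something else is named. In the same way, bond orders are Wiberg bond orders in the IAO basis and charges are IAO charges. Along the path the bonds change in one stage.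

Where does the transition state lie? The transition state lies at 48% of the stretch of the path in which the bonds change, and judged by how far the bond changes have come, the transition state is early.

How long are C7-C8 and O2-C1 around there? 49% of the way along the stretch of the path in which the bonds change, the electronic energy at B3LYP-D3(BJ)/def2-SVP in the gas phase lies 22.5 kcal/mol above the complex of the two partners; C7-C8 measures 2.18 Å (bond order 0.41), O2-C1 measures 2.06 Å (0.39).

How high is the transition state itself? The calculation gives a barrier of 22.6 kcal/mol in electronic energy above the complex of the two partners at B3LYP-D3(BJ)/def2-SVP in the gas phase. Beside it stands a barrier of 26.1 kcal/mol in electronic energy above the complex of the two partners at ωB97M-V/def2-TZVP//B3LYP-D3(BJ)/def2-SVP in the gas phase.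

Then look again at C7-C8 and O2-C1, the two new ring bonds. 96% of the way along the stretch of the path in which the bonds change, the electronic energy at B3LYP-D3(BJ)/def2-SVP in the gas phase lies 7.8 kcal/mol below the complex of the two partners; C7-C8 measures 1.66 Å (bond order 0.91), O2-C1 measures 1.54 Å (0.87).

Note that the point at 96% of that stretch is not the path's end: its energy stands 9.2 kcal/mol above the minimum at the product end of the path. The step has a -17.0 kcal/mol reaction energy in electronic energy between the minima at the two ends of the path at B3LYP-D3(BJ)/def2-SVP in the gas phase.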